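What changes in this reaction, bond by bond? The reactant is `C[C:6](C)=[C:1](O)C[N:3]=[C:4]=O` and the product is `C[C:6]1(C)[C:4](=O)[N:3]2C[C:1]21O`. Reading the two drawings side by side, C6-C4 forms and C1-N3 forms. C1-C6, drawn double in the reactant, drops to a single bond in the product, and N3-C4 drops to a single bond as well. C6 carries two methyl groups and C1 a hydroxyl group; a methylene group links C1 to N3. The reacting atoms form a ring of four atoms at the transition state. The product as drawn holds two fused rings, with C1-N3 as the bond that belongs to both.

Which other reactions change the same bonds, and by what are they counted as one group?

The class is defined by the bonds that form and change their bond order (C6-C4 and C1-N3 form, and C1-C6 and N3-C4 change their bond order), by one reactant molecule and by the RGD1 data set, computed anew at B3LYP-D3(BJ)/def2-SVP; nothing else is shared by rule. The numbers of the class are counted over the 37 reactions of this class from the RGD1 data set that we have computed anew, each with a path of our own that joins its two ends.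

Before asking about energy, a sceptic asks about geometry. How far apart do the atoms of the two new bonds stand at the saddle points counted there? For the carbon-carbon bond the spread runs from a 10th-percentile C6-C4 length of 1.50 Å at the transition states of the class to a 90th-percentile C6-C4 length of 1.90 Å. For the carbon-nitrogen bond the calculations give a 10th-percentile C1-N3 length of 1.83 Å.

What do these numbers say about the present case when it is left out of the count? For the carbon-carbon bond, the class card's estimate of 1.68 Å for C6-C4 at the transition state, made without this reaction, came out 0.04 Å too long. For the bond to nitrogen, the class card's estimate of 2.06 Å for C1-N3 at the transition state, made without this reaction, came out 0.11 Å too short. The optimised saddle point of this reaction itself has lengths of 1.64 Å for C6-C4 and 2.17 Å for C1-N3 at the transition state.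

Lengths of two different kinds of bond are hard to set against one another directly. Which of the two new bonds has come further? That question needs a measure of progress: the bond orders are of Wiberg's kind, in the IAO basis, at B3LYP-D3(BJ)/def2-SVP. By that measure, at the transition state, C6-C4 is further along than C1-N3. Where on the path does the saddle point lie? In the calculation, the saddle point is central.

Now the energies, and here the conventions must be fixed before a number means anything: the level is ωB97M-V/def2-TZVP//B3LYP-D3(BJ)/def2-SVP in the gas phase and the energies are given in electronic energy, unless something else is named; a barrier is counted from the minimum at the reactant end of the path.

What is the anchor that the group offers? It is a median barrier of the class of 75.4 kcal/mol in electronic energy above the minimum at the reactant end of the path. How wide is the spread toward the bottom end? The count yields a 10th-percentile barrier of the class of 54.2 kcal/mol. And what does the change of bonds cost from end to end of the path among the reactions counted? The answer is a median reaction energy of the class of 43.3 kcal/mol in electronic energy.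

How good is a median as a forecast for a single reaction? The test of leaving reactions out returns a mean absolute error of 14.7 kcal/mol for the card's own estimate of the barrier in electronic energy (the median of the other members), each member left out in turn.

What happened in the present case? Here the class card's estimate of 75.4 kcal/mol for the barrier in electronic energy above the minimum at the reactant end of the path at ωB97M-V/def2-TZVP//B3LYP-D3(BJ)/def2-SVP in the gas phase, made without this reaction, came out 36.4 kcal/mol too high.

What, finally, are the energies of this reaction itself? From end to end, the path has a reaction energy of 26.1 kcal/mol in electronic energy between the minima at the two ends of the path at ωB97M-V/def2-TZVP//B3LYP-D3(BJ)/def2-SVP in the gas phase. The climb to its own saddle point comes out as a 39.0 kcal/mol barrier in electronic energy above the minimum at the reactant end of the path at ωB97M-V/def2-TZVP//B3LYP-D3(BJ)/def2-SVP in the gas phase.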